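Two bonds have to be made and one broken in `CC(C)(C(F)(F)F)[C:7]#[CH:3].C[B:9](Cl)[Cl:6]>>CC(C)(C(F)(F)F)/[C:7](=[CH:3]/[Cl:6])[B:9](C)Cl`: C7-B9 and C3-Cl6 form, and B9-Cl6 breaks. Read the drawing as you would a scheme on a colleague's page. The alkyne carbons are C7 and C3. C3 is the terminal end and carries the hydrogen, while C7 carries a carbon with two methyl groups and a trifluoromethyl group. The boron, B9, starts with a methyl group and two chlorines. One of those chlorines, Cl6, moves across to C3, and C7 takes its place on boron. The boron keeps its methyl group and its other chlorine. The C7-C3 link is drawn triple on the left and double on the right, so the product is an alkene with boron on the inner carbon and chlorine on the terminal one.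

The step drawn here, read from left to right, is a haloboration of an alkyne, boron and the halogen adding to one side over four centres.

Anyone planning this reaction has plain questions. How high is the climb to the saddle point linking these two ends? How far does that figure move when the same structures are priced by another method? And where does the step end up?

To start, what follows is electronic energy at ωB97M-V/def2-TZVP on geometries from B3LYP-D3(BJ)/def2-SVP in the gas phase, with each barrier counted from the separated molecules, wherever nothing else is named. The step faces a barrier of 18.6 kcal/mol at ωB97M-V/def2-TZVP//B3LYP-D3(BJ)/def2-SVP in the gas phase, in electronic energy, above the separated molecules.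

That is one quotable figure for this saddle point, and the same structures can be priced several ways. Side by side, one set of structures, the saddle point and the minima on both sides as optimised at B3LYP-D3(BJ)/def2-SVP, gives a barrier in electronic energy above the separated molecules in the gas phase of 14.7 kcal/mol at B3LYP-D3(BJ)/def2-SVP, 14.2 kcal/mol at B3LYP-D3(BJ)/6-31G(d), 19.5 kcal/mol at B3LYP-D3(BJ)/def2-TZVP, 16.8 kcal/mol at M06-2X/6-31G(d) and 18.6 kcal/mol at ωB97M-V/def2-TZVP.

Each figure can also be read against the level that made the geometries. Take the first pair: going from B3LYP-D3(BJ)/def2-SVP to B3LYP-D3(BJ)/6-31G(d)//B3LYP-D3(BJ)/def2-SVP, in electronic energy in the gas phase, moves the barrier, counted from the separated molecules, by 0.5 kcal/mol: the two values count as about the same. For the second pair, going from B3LYP-D3(BJ)/def2-SVP to B3LYP-D3(BJ)/def2-TZVP//B3LYP-D3(BJ)/def2-SVP, in electronic energy in the gas phase, raises the barrier, counted from the separated molecules, by 4.8 kcal/mol. And for the third, going from B3LYP-D3(BJ)/def2-SVP to M06-2X/6-31G(d)//B3LYP-D3(BJ)/def2-SVP, in electronic energy in the gas phase, raises the barrier, counted from the separated molecules, by 2.1 kcal/mol.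

With the climb priced, what remains is where the step ends.

The path has a -9.5 kcal/mol reaction energy at B3LYP-D3(BJ)/def2-SVP in the gas phase, in electronic energy, between the minima at the two ends of the path.

The step ends with a -7.6 kcal/mol reaction energy at ωB97M-V/def2-TZVP//B3LYP-D3(BJ)/def2-SVP in the gas phase, in electronic energy, between the minima at the two ends of the path.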